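Which bonds are made and which are lost in `CC(C)(C)/[CH:6]=[CH:9]/[C+](Cl)[CH:5]=[CH2:3]>>CC(C)(C)[C@@H:6]1[CH2:3][CH+:5]C(Cl)=[CH:9]1`? C3-C6 forms, and it joins the two ends of the five-carbon chain. C3-C5 drops to a single bond. C9-C6 drops to a single bond as well, and the bond between C9 and the chlorine-bearing carbon rises to a double bond. C3 is a methylene end, C6 carries the tert-butyl group, and the chlorine is bonded to the middle carbon of the chain, which bears the formal positive charge on the left of the arrow. On the right of the arrow that formal charge stands on C5. The product is a ring of five carbon atoms.

The step drawn here, read from left to right, is a 4 pi electrocyclic ring closure of a pentadienyl cation.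

How high is the barrier of this step? Does that height depend on the kind of energy in which it is counted? From which point does the count start? And where does the step lead?

Take the height itself. Unless something else is named, an energy here is an electronic energy at ωB97M-V/def2-TZVP on geometries from B3LYP-D3(BJ)/def2-SVP in the gas phase, and a barrier is counted from the reactant at its lowest located minimum. The calculation places on this step a barrier in electronic energy above the reactant at its lowest located minimum at ωB97M-V/def2-TZVP//B3LYP-D3(BJ)/def2-SVP in the gas phase that comes to 13.1 kcal/mol.

What happens once zero-point energy enters the count? The step then has a barrier in electronic energy with zero-point energy above the reactant at its lowest located minimum at ωB97M-V/def2-TZVP//B3LYP-D3(BJ)/def2-SVP in the gas phase that comes to 12.3 kcal/mol. Going from electronic energy to electronic energy with zero-point energy at B3LYP-D3(BJ)/def2-SVP in the gas phase moves the barrier, counted from the reactant at its lowest located minimum, by 0.8 kcal/mol, which counts as about the same.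

And with enthalpy? Here the step shows a barrier in enthalpy above the reactant at its lowest located minimum at ωB97M-V/def2-TZVP//B3LYP-D3(BJ)/def2-SVP in the gas phase that comes to 11.7 kcal/mol. Going from electronic energy to enthalpy at B3LYP-D3(BJ)/def2-SVP in the gas phase lowers the barrier, counted from the reactant at its lowest located minimum, by 1.4 kcal/mol.

Free energy is the next kind. In the harmonic treatment this step has a barrier in free energy (harmonic, 1 atm) above the reactant at its lowest located minimum at ωB97M-V/def2-TZVP//B3LYP-D3(BJ)/def2-SVP in the gas phase that comes to 13.7 kcal/mol. Going from electronic energy to free energy (harmonic, 1 atm) at B3LYP-D3(BJ)/def2-SVP in the gas phase moves the barrier, counted from the reactant at its lowest located minimum, by 0.6 kcal/mol, which counts as about the same.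

How do the low modes enter? Treated after Grimme, they give a barrier in free energy (low modes after Grimme, 1 atm) above the reactant at its lowest located minimum at ωB97M-V/def2-TZVP//B3LYP-D3(BJ)/def2-SVP in the gas phase that comes to 13.2 kcal/mol. Going from electronic energy to free energy (low modes after Grimme, 1 atm) at B3LYP-D3(BJ)/def2-SVP in the gas phase moves the barrier, counted from the reactant at its lowest located minimum, by 0.1 kcal/mol, which counts as about the same.

The standard state remains. The standard state of a free energy is the reference pressure of a gas or the reference concentration of a dissolved species at which that free energy is stated. What does the step show on the concentration scale? The harmonic treatment brings a barrier in free energy (harmonic, 1 M) above the reactant at its lowest located minimum at ωB97M-V/def2-TZVP//B3LYP-D3(BJ)/def2-SVP in the gas phase that comes to 13.7 kcal/mol. The treatment after Grimme brings a barrier in free energy (low modes after Grimme, 1 M) above the reactant at its lowest located minimum at ωB97M-V/def2-TZVP//B3LYP-D3(BJ)/def2-SVP in the gas phase that comes to 13.2 kcal/mol.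

From where is all of this counted? Each barrier so far starts from the reactant at its lowest located minimum. The minimum at the reactant end of the path is a starting point of its own. Counted from there, the same saddle point has a barrier in electronic energy above the minimum at the reactant end of the path at ωB97M-V/def2-TZVP//B3LYP-D3(BJ)/def2-SVP in the gas phase that comes to 10.3 kcal/mol.

Where does the step lead, once the ring stands?

The step has a -9.4 kcal/mol reaction energy in electronic energy between the minima at the two ends of the path at ωB97M-V/def2-TZVP//B3LYP-D3(BJ)/def2-SVP in the gas phase.

It shows a -5.2 kcal/mol reaction energy in electronic energy between the minima at the two ends of the path at B3LYP-D3(BJ)/def2-SVP in the gas phase.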